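The bonds to be made and broken are named by the atom labels of the step as drawn: `CCC[C@H:5]1[CH2:1][C:4](=O)[CH2:9]1>>CCC[CH:5]=[CH2:9].O=[C:4]=[CH2:1]`. The step drawn here, read from left to right, is a [2+2] cycloreversion of a cyclobutanone to a ketene and an alkene. The reactant, `CCC[CH:5]1[CH2:1][C:4](=O)[CH2:9]1`, is a single molecule, a cyclobutanone with a four-membered ring. Around that ring the atoms run C1, C4, C9, C5. C4 is the carbonyl carbon. C1 and C9 are methylene carbons, and C5 carries a propyl chain and one hydrogen, with a stereo mark in the drawn step that comes only from the atom labels. The product side has two molecules. One is `[CH2:9]=[CH:5]CCC`, the alkene, which holds C5 and C9. The other is `[CH2:1]=[C:4]=O`, the ketene, which holds C1, C4 and the oxygen. Two ring bonds break: C1-C5 and C9-C4. The product side holds no bond between atoms that were apart in the reactant. C1-C4, a single bond in the ring, rises to a double bond, and C5-C9 rises to a double bond as well. The stereo mark drawn at C5 is gone on the product side, where C5 is an alkene carbon. Everything here is at B3LYP-D3(BJ)/def2-SVP in the gas phase, the geometries and harmonic frequencies too; both reaction energies are taken between the separate, relaxed molecules of the two sides, the reactant side's energy being taken off the product side's; in this class one molecule becomes two. The correction of this step is -4.7 kcal/mol: its reaction energy is 27.1 kcal/mol in electronic energy and 22.4 kcal/mol with zero-point energy. Every vibration keeps some energy even at absolute zero, its zero-point energy; two molecules made from one have fewer vibrations together than the one had. Across all classes, over 8,144 computed steps in which one molecule becomes two (none larger than 24 non-hydrogen atoms), the median correction is -3.8 kcal/mol, four in five from -5.0 kcal/mol to -2.4 kcal/mol; so a step of no known class is estimated by its electronic reaction energy less 3.8 kcal/mol, with 1.4 kcal/mol as the margin. In this one class 53 steps are counted: median correction -4.6 kcal/mol, four fifths of them between -5.0 kcal/mol and -4.4 kcal/mol; this step's own correction lies inside that range. Knowing the class sharpens the estimate: take 4.6 kcal/mol off the electronic reaction energy of a further step to reach the one with zero-point energy, margin 0.4 kcal/mol, as far as that range reaches from the median; the margins told here describe the correction's spread, not the reaction energy's accuracy. On this step the coarser rule gives 23.3 kcal/mol against 22.4 kcal/mol computed: 0.9 kcal/mol apart, inside the coarser rule's margin of 1.4 kcal/mol. The class's rule yields 27.1 kcal/mol less 4.6 kcal/mol, that is 22.5 kcal/mol, and leaves 0.1 kcal/mol to the computed 22.4 kcal/mol: inside the class's margin of 0.4 kcal/mol; the nearer estimate is the class's.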